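How far along its path does the saddle point of the step `CC(=O)[C:5]#[N+:3][S-:8].CC(C)(C)[C:4]#[CH:2]>>CC(=O)[c:5]1[n:3][s:8][cH:2][c:4]1C(C)(C)C` lie, and where does that stand among the steps of its class?

In the first reactant, `CC(=O)[C:5]#[N+:3][S-:8]`, C5 carries an acetyl group: the carbonyl carbon of that group is bonded directly to C5 and bears a methyl group. Apart from the acetyl group, C5 is bonded only to N3, through a triple bond. N3 carries a formal positive charge and is bonded to S8, which is a terminal atom with a formal negative charge. Neither N3 nor S8 bears any further group. In the second reactant, `[CH:2]#[C:4]C(C)(C)C`, C4 carries a tert-butyl group, whose central carbon holds three methyl groups. C4 is joined by a triple bond to C2, and C2 bears one hydrogen and nothing else.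

The step drawn here, read from left to right, is a 1,3-dipolar cycloaddition of a nitrile sulfide to an alkyne.

The atoms C5, N3 and S8 make up a chain in the nitrile sulfide, and the alkyne is taken up at the two ends of that chain. Two bonds form. C5-C4 joins the carbon that bears the acetyl group to the carbon that bears the tert-butyl group. S8-C2 joins the sulfur to the carbon that bears the hydrogen. No bond is lost outright, and no atom leaves. C5-N3 is drawn as a triple bond on the left and as a ring bond on the right, and C4-C2 is likewise drawn triple on the left and as a ring bond on the right.

The product, `CC(=O)[c:5]1[n:3][s:8][cH:2][c:4]1C(C)(C)C`, holds every atom of both reactants in one molecule, and it contains a five-membered ring of one sulfur, one nitrogen and three carbons. Going round that ring, the sequence runs C5, N3, S8, C2, C4 and back to C5. The acetyl group stays on C5 and the tert-butyl group stays on C4, so these two groups stand on neighbouring ring carbons. C2 keeps its hydrogen and is bonded to S8, and N3 stands between C5 and S8.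

A bond's progress is the share made of its change in Wiberg bond order from end to end of the path; the energies, electronic, in the gas phase, at B3LYP-D3(BJ)/def2-SVP, count from the complex of the two partners. This step's barrier is 15.7 kcal/mol and its reaction energy -75.1 kcal/mol. The saddle point has C5-C4 at 2.45 Å (bond order 0.23) and S8-C2 at 2.67 Å (bond order 0.24). At the saddle point the two forming bonds have come 19% of their way on the mean; its class, 205 steps computed alike, has a median of 18%, with eight of ten from 16% to 20%: this step lies at the upper edge of that span, within a point of its end. These steps split at their median reaction energy, -75.4 kcal/mol: the more downhill half has its saddle points at a median of 17%, the other half at 19%: in this class the bonds have come less far at the saddle points of the more downhill steps; this step is of the less downhill half. Beside two other classes computed alike, from the most downhill on, each with its median reaction energy and the median of how far the bonds have come at its saddle points: this step's class, 205 steps: -75.4 kcal/mol, 18%; a [2+2] cycloaddition of two ketenes to a 4-alkylidene beta-lactone (the diketene type), 251 steps: -30.8 kcal/mol, 33%; a Cope rearrangement, 509 steps: -2.0 kcal/mol, 49%. A next step of this step's class has 2 points to allow for around the class's median: eight of ten or more of its steps keep within that; less far the more downhill that next step is. With the geometries unchanged, a better level, ωB97M-V/def2-TZVP, gives this step a reaction energy of -83.3 kcal/mol. At ωB97M-V/def2-TZVP the median reaction energy for this step's class would be about -83 kcal/mol in place of -75.4 kcal/mol.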